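`FC(F)[C:7]#[N+:1][S-:6].COC(=O)[C:8](SC)=[CH2:9]`

Question: what does exchanging the group on C7 do to the barrier of this cycloaddition, and to its transition state?

Answer: the structures as drawn come first. The difluoromethyl member starts from `FC(F)[C:7]#[N+:1][S-:6]` and the methyl member from `C[C:7]#[N+:1][S-:6]`; in each, the chain C7, N1, S6 ends in a sulfur atom. The partner in both is `[CH2:9]=[C:8](SC)C(=O)OC`, whose C8 bears the ester group and the methylthio group and whose C9 is a bare methylene end. S6-C9 and C7-C8 form, C7-N1 drops to a double bond, and C8-C9 drops to a single bond. The varied group stands directly on C7, an atom that gains a bond.

The forecaster expected a methyl group on C7 to push electron density into the dipole and to raise its donor orbital. It expected the difluoromethyl group to pull density out, to lower that orbital and to weaken the main orbital interaction. It also thought the difluoromethyl dipole would be stiffer and would need more distortion. The forecaster concluded that the methyl member should have the lower barrier, and it guessed a figure for the gap.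

Barriers are counted from the separated molecules; unless something else is named they are given in electronic energy, in the gas phase, at ωB97M-V/def2-TZVP//B3LYP-D3(BJ)/def2-SVP. The blind forecast that the methyl member would have the lower barrier does not hold: the barrier in electronic energy above the separated molecules at ωB97M-V/def2-TZVP//B3LYP-D3(BJ)/def2-SVP in the gas phase for the methyl member, 1.9 kcal/mol, is higher than that for the difluoromethyl member, 0.3 kcal/mol. As for the size of the gap, the blind forecast of 1.5 kcal/mol for the gap by which the methyl member would lie below the other, both barriers taken in electronic energy above the separated molecules at ωB97M-V/def2-TZVP//B3LYP-D3(BJ)/def2-SVP in the gas phase, came out 3.1 kcal/mol too large. In the calculation, the barrier in electronic energy above the separated molecules at ωB97M-V/def2-TZVP//B3LYP-D3(BJ)/def2-SVP in the gas phase of the methyl member lies 1.6 kcal/mol above that of the difluoromethyl member.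

Now the transition states, where the bond orders are of Wiberg's kind, in the IAO basis, at B3LYP-D3(BJ)/def2-SVP. The transition state is early in both members. Then comes the question of C7-C8, the bond at the atom that carries the group. The two members are about the same in the mean share of their change in bond order that the two forming bonds have made and the share of its change in bond order that C7-C8 has made, all at the transition state. The other new bond, S6-C9, closes at the opposite end of the chain. For this bond, the share of its change in bond order that S6-C9 has made at the transition state of the difluoromethyl member, 34%, is smaller than that at the transition state of the methyl member, 41%. How evenly do the two forming bonds change? The synchronicity at the transition state of the methyl member, 0.76, is smaller than that at the transition state of the difluoromethyl member, 0.85.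

Where does the step end? The difluoromethyl member arrives at `COC(=O)[C@@]1(SC)CSN=C1C(F)F` and the methyl member at `COC(=O)[C@]1(SC)CSN=C1C`. Over the whole step, the reaction energy in electronic energy between the separate, relaxed molecules of the two sides at ωB97M-V/def2-TZVP//B3LYP-D3(BJ)/def2-SVP in the gas phase for the difluoromethyl member, -55.5 kcal/mol, is lower than that for the methyl member, -49.0 kcal/mol.

One question remains: how far does the effect on the barrier hang on the level of theory? The barrier in electronic energy above the separated molecules at B3LYP-D3(BJ)/def2-SVP in the gas phase for the methyl member, -1.9 kcal/mol, is higher than that for the difluoromethyl member, -4.0 kcal/mol.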